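The groups on the reacting atoms are easy to pick out in `C[n:3]1[n:2][n:7][c:6](-c2ccc(-c3cccc(F)c3)o2)[n:5]1>>C[N-:3][N+:5]#[C:6]c1ccc(-c2cccc(F)c2)o1.[N:2]#[N:7]`: a methyl group sits on N3, and a furan ring sits on C6, joined there through a furan carbon next to the ring oxygen. As drawn, from left to right, this step is a loss of dinitrogen from a 2-substituted tetrazole to a nitrile imine. The reactant has a ring of five atoms, four nitrogens and one carbon, running N3, N2, N7, C6, N5 and closing back on N3. The methyl-bearing N3 therefore stands between N2 and N5, and C6 stands between N7 and N5. N2, N7 and N5 carry no substituent. The furan has a second substituent on its other carbon next to oxygen: a phenyl ring with a fluorine meta to the bond between the two rings. The bonds drawn as breaking are C6-N7 and N3-N2. Cutting the ring at these two places separates the neighbouring pair N2 and N7 as `[N:2]#[N:7]`, where N2-N7 is a triple bond. The remaining atoms make up `C[N-:3][N+:5]#[C:6]c1ccc(-c2cccc(F)c2)o1`. In this product, C6-N5 is drawn as a triple bond and N5 bears a formal positive charge. N3 bears a formal negative charge and is singly bonded to N5. Every structure stays as optimised in the gas phase; a solvent model changes the energy alone; a barrier is counted from the reactant at its lowest located minimum; barriers are told in electronic energy, at B3LYP-D3(BJ)/def2-SVP. For this step a barrier of 43.7 kcal/mol in the gas phase stands beside one of 47.1 kcal/mol in a conductor-like polarizable continuum model of acetonitrile; the shift with the change of medium is +3.4 kcal/mol. With 274 steps of this class counted, the shifts centre on a median of +3.0 kcal/mol, with eight of ten inside +1.0 kcal/mol to +3.6 kcal/mol; this step belongs to those counted and lies within that span. If a further step of this class is in question, add 3.0 kcal/mol to the value in the gas phase, and the result estimates that step's barrier in the conductor-like model of acetonitrile; the margin on that is 2.0 kcal/mol, the farthest that the span runs from its median; the margin takes up the spread of the shift: how near a continuum model comes to a real solvent is another matter; more than half of the median shift is margin here (2.0 kcal/mol of 3.0 kcal/mol): the direction carries to a further step, the size much less so. Carried out on this step, the rule gives 43.7 kcal/mol plus 3.0 kcal/mol, that is 46.7 kcal/mol; the barrier computed in the conductor-like model of acetonitrile is 47.1 kcal/mol; the two lie 0.4 kcal/mol apart, inside the margin; the barrier in the gas phase, left as it is, lies 3.4 kcal/mol from the value computed in the conductor-like model of acetonitrile.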